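`Cc1ccc([C:5](/[CH:9]=[CH:8]\[O:2][C:3](C)=O)=[O:6])cc1`

Notes to self. On C5 in `Cc1ccc([C:5](/[CH:9]=[CH:8]\[O:2][C:3](C)=O)=[O:6])cc1>>Cc1ccc(/[C:5](=[CH:9]/[CH:8]=[O:2])[O:6][C:3](C)=O)cc1` sit a para-tolyl ring, the ketone oxygen O6 and the alkene carbon C9. The ring carries its methyl group para to C5. C9 bears one hydrogen and is double-bonded to C8. C8 bears one hydrogen and the ester oxygen O2. O2 is joined to C3, the carbonyl carbon of an acetyl group, and C3 bears a methyl group and its own carbonyl oxygen besides. Read along the backbone, the reactant is an aryl ketone with an acetylated enol oxygen on its alkene: O6 sits at one end, O2 at the other, and C5, C9 and C8 lie between them. The acetyl group changes oxygens: O6-C3 forms and O2-C3 breaks. Along the backbone the double bonds change places: C5-C9 rises to a double bond and O6-C5 drops to a single bond, while C8-O2 rises to a double bond and C9-C8 drops to a single bond. What is new in the product: C5 bears the acylated oxygen O6 next to the tolyl ring, and C8 is an aldehyde carbon with O2 as its carbonyl oxygen. 31 reactions that we have computed ourselves make up a card (the numbers of one class's reactions, counted together) of this reaction's class: each is, as drawn, a 1,5-shift of an acyl group between the two oxygens of an enol ester of a 1,3-dicarbonyl compound; these reactions all start from an enol ester formed at the acetyl group of a 1,3-diketone or the formyl group of a 3-oxoaldehyde with an aryl or hetaryl group on the ketone carbon or on the shifting acyl carbon; each holds 13 to 16 non-hydrogen atoms in all. Energies are electronic energies at ωB97M-V/def2-TZVP//B3LYP-D3(BJ)/def2-SVP in the gas phase; a barrier counts from the minimum at the reactant end of the path. The card's median barrier is 14.0 kcal/mol, and eight of ten of its barriers lie between 11.5 kcal/mol and 16.0 kcal/mol. As an estimate for a member left out, the median of the others has a mean absolute error of 1.4 kcal/mol; for 55% of the members it lies within two kcal/mol. For this reaction the estimate, the median of the other members, is 13.9 kcal/mol. For this reaction the calculation gives a barrier of 14.4 kcal/mol. This reaction's barrier falls inside the span of eight of ten of the card's barriers. The estimate came out 0.5 kcal/mol too low, a miss smaller than the card's mean error of 1.4 kcal/mol. At the saddle point, O6-C3: between 1.67 Å and 1.75 Å in eight of ten of the card's reactions, 1.73 Å by the card's estimate, 1.75 Å in the calculation; O2-C3: between 1.68 Å and 1.76 Å in eight of ten of the card's reactions, 1.73 Å by the card's estimate, 1.76 Å in the calculation.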